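`C=COC(=O)N1c2cccc(C)c2[C:4](=[O:5])C[C@H]1C=C.[FeH2:3]<-1<-2(<-[C-]#[O+])<-[P:1](CC[NH:9]2CC[P:6]1(C)C)(C)C`

The organic partner stands free of iron in the drawing, with no bond to the metal. It is a six-membered nitrogen ring fused to a benzene ring, with the ketone C4-O5 in the ring and a vinyl group on the ring carbon beside the ring nitrogen. That nitrogen carries a carbamate with a vinyl group on oxygen, and a methyl group sits on the benzene carbon next to the one bearing C4. The step runs as follows: `C=COC(=O)N1c2cccc(C)c2[C:4](=[O:5])C[C@H]1C=C.[FeH2:3]<-1<-2(<-[C-]#[O+])<-[P:1](CC[NH:9]2CC[P:6]1(C)C)(C)C>>C=COC(=O)N1c2cccc(C)c2[C@@H:4]([O-:5])C[C@H]1C=C.[FeH+:3]<-1<-2(<-[NH:9](CC[P:6]2(C)C)CC[P:1]1(C)C)<-[C-]#[O+]`. In kind, the step is a hydride transfer from iron to a carbonyl carbon, which gives an ion pair. In the starting complex Fe3 carries carbon monoxide and an amine pincer with two dimethylphosphino arms, and the hydrides H3a and H3b also sit on the metal. Ethylene chains join N9 to P1 and to P6, which closes a pair of five-membered rings on iron. The neural network potential OrbMol v2 produced the coordinates and energies. Which hydride moves, and which carbonyl takes it? As the drawing has it, C4-H3b forms, and Fe3-H3b breaks. The carbamate carbonyl stays as drawn, and H3a, carbon monoxide, P1, P6 and N9 all stay on Fe3. At the finish O5 carries a negative charge, Fe3 a positive one, and C4 has become a stereocentre. Do the partners stay apart before the transfer? The two drawn molecules form one complex at the start. Does H3b leave the metal entirely? The drawing leaves it out, but at the end H3b is still held by Fe3 as well. What becomes of H9? H9 stays on N9, and at the end it holds O5 in an ion pair, and its own move was not followed. Which spin state applies? All three points were computed with paired spins, as a singlet. No bond lengths are given for the start and the end, as too few were checked. How far has the hydride travelled at the top? C4-H3b measures 1.65 Å at the top, and Fe3-H3b is 1.64 Å at the top. Does O5 already meet the amine hydrogen there? At the top O5···H9 stands at 1.83 Å, and N9-H9 is 1.03 Å at the top. What has become of the ketone? O5-C4 is 1.25 Å at the top. What holds the metal at the top? Fe3-N9 measures 2.07 Å at the top, and Fe3-P1 is 2.18 Å at the top. Fe3-P6 comes to 2.20 Å at the top, and at the top Fe3-H3a comes to 1.55 Å. What does the step cost in energy? OrbMol v2 imitates ωB97M-V/def2-TZVPD; a small network trained at this level on similar steps corrected the electronic energies. Electronic energies contain no zero-point energy, while a hydrogen moves in this step. The zero is the starting minimum, with gas-phase electronic energy. The transfer carries a barrier that comes to 3.9 kcal/mol. Only one starting conformer and arrangement of the partners was followed. The end lies at -0.3 kcal/mol against the start, which counts as level. This is a single step of the cycle, from a complex taken as formed.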